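Three bonds in `Cc1cc[c:7]([C:9](=[O:8])[N-:6][N+:2](C)(C)C)cc1>>Cc1cc[c:7]([N:6]=[C:9]=[O:8])cc1.C[N:2](C)C`: C7-N6 has to form, C7-C9 has to break, N6-N2 has to break. I read the left side now. C7 belongs to a six-membered ring of carbons, with a methyl group on the ring atom opposite. C9 is joined to C7 and double-bonded to O8. N6 is joined to C9 and carries the formal negative charge. N2 is joined to N6, carries the formal positive charge and holds three methyl groups.

Now the right side. In `Cc1cc[c:7]([N:6]=[C:9]=[O:8])cc1` C7 is bonded to N6, and C9 stands between N6 and O8 with a double bond to each. C9-N6 rises to a double bond. N2 leaves with its three methyl groups as `C[N:2](C)C`. So C7 trades C9 for N6 as its neighbour. N6 trades N2 for C7. C9 keeps O8 and N6. Both sides carry the same atoms, and the formal charges cancel on the left and are gone on the right.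

The step drawn here, read from left to right, is a Curtius-type rearrangement of an N-acyl aminimide, the carbon group passing from the acyl carbon to nitrogen as the tertiary amine leaves.

I want numbers now. Energies and bond orders need their ground rules. Barriers are counted from the minimum at the reactant end of the path; unless something else is named they are given in electronic energy, in the gas phase, at B3LYP-D3(BJ)/def2-SVP. The bond orders are of Wiberg's kind, in the IAO basis.

I fix my eye on C7, N6 and N2. At 2% of the stretch of the path in which the bonds change the electronic energy at B3LYP-D3(BJ)/def2-SVP in the gas phase is 13.0 kcal/mol above the minimum at the reactant end of the path, with C7-N6 at 2.32 Å (bond order 0.03), C7-C9 at 1.54 Å (0.91), N6-N2 at 1.57 Å (0.87).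

Where, on the passage of C7 from C9 to N6, does the transition state lie? The transition state comes at 42% of the stretch of the path in which the bonds change. How high does that passage stand for C7? The calculation gives a barrier of 34.2 kcal/mol in electronic energy above the minimum at the reactant end of the path at B3LYP-D3(BJ)/def2-SVP in the gas phase. Beside it stands a barrier of 37.9 kcal/mol in electronic energy above the minimum at the reactant end of the path at ωB97M-V/def2-TZVP//B3LYP-D3(BJ)/def2-SVP in the gas phase.

How far have N6-N2, C7-N6 and C7-C9 come at that point? Judged by how far the bond changes have come at the transition state, 48% on average (under 40% early, over 60% late), the transition state is central; the per cent of the stretch says where it lies on the way, which is another measure. The path runs in one stage.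

Do these three bonds change together or one after the other? Along the path C7-N6 lags behind N6-N2, and along the path N6-N2 changes before C7-C9. Where along the path is each of them half changed? N6-N2 is half changed at 30% of the stretch of the path in which the bonds change; C7-N6 is half changed at 50% of that stretch; C7-C9 is half changed at 50% of that stretch. And at the transition state, how does N6-N2 stand against the two bonds at C7? At the transition state, N6-N2 is further along than C7-N6, and N6-N2 is further along than C7-C9 at the transition state.

I commit to that, and I go to N6 and C7 once more. At 100% of the stretch of the path in which the bonds change the electronic energy at B3LYP-D3(BJ)/def2-SVP in the gas phase is 5.7 kcal/mol below the minimum at the reactant end of the path, with C7-N6 at 1.43 Å (bond order 0.95), C7-C9 at 2.12 Å (0.05), N6-N2 at 2.72 Å (0.01). The point at 100% of that stretch is not the path's end: its energy stands 21.7 kcal/mol above the minimum at the product end of the path. The calculation finds a reaction energy in electronic energy between the minima at the two ends of the path at B3LYP-D3(BJ)/def2-SVP in the gas phase that comes to -27.4 kcal/mol.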